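In `N#Cc1cccc([C:3]#[N+:2][O-:4])c1.COC[C:7]#[CH:5]>>COC[c:7]1[c:3](-c2cccc(C#N)c2)[n:2][o:4][cH:5]1`, two bonds have to be made, C3-C7 and O4-C5, and none is drawn as breaking. What do the drawn structures give away before any energy is asked for? In the one molecule N2 stands between C3 and O4, and C3 carries the benzene ring with its cyano group. In the other, C7 and C5 are the two ends of a triple bond: C7 carries the methoxymethyl group and C5 its hydrogen. The new bonds join the ends of these two chains, so a ring of five atoms closes in the product, made up of C3, N2, O4, C5 and C7. The step drawn here, read from left to right, is a 1,3-dipolar cycloaddition of a nitrile oxide to an alkyne.

A sceptic's next demand concerns the source of any number offered for this step. The saddle point, where the reacting atoms form a ring of five atoms, and the minima on both sides were optimised at B3LYP-D3(BJ)/def2-SVP, and every other level here is a single point on those structures. Two questions stay open. How high is the barrier at the level of the optimisation, and what number does each other level give for the same saddle point? The setting, unless another is named: electronic energy, B3LYP-D3(BJ)/def2-SVP, the gas phase, with a barrier measured from the separated molecules. The calculation places the step at a 9.1 kcal/mol barrier above the separated molecules, in electronic energy at B3LYP-D3(BJ)/def2-SVP in the gas phase. The whole step, from the two molecules to the ring, comes to a reaction energy of -84.7 kcal/mol between the separate, relaxed molecules of the two sides, in electronic energy at B3LYP-D3(BJ)/def2-SVP in the gas phase.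

What happens if the functional is exchanged and the basis set kept? The single points yield a 9.5 kcal/mol barrier above the separated molecules, in electronic energy at PBE0-D3(BJ)/def2-SVP//B3LYP-D3(BJ)/def2-SVP in the gas phase. To judge that value, it has to be set beside the number from the optimisation level: going from B3LYP-D3(BJ)/def2-SVP to PBE0-D3(BJ)/def2-SVP//B3LYP-D3(BJ)/def2-SVP, in electronic energy in the gas phase, moves the barrier, counted from the separated molecules, by 0.4 kcal/mol: the two values count as about the same. For the two sides of the step, the same level yields a reaction energy of -92.4 kcal/mol between the separate, relaxed molecules of the two sides, in electronic energy at PBE0-D3(BJ)/def2-SVP//B3LYP-D3(BJ)/def2-SVP in the gas phase.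

One variable remains: what does the saddle point come to if the basis set is exchanged and the functional just used is kept? The single points return a 12.5 kcal/mol barrier above the separated molecules, in electronic energy at PBE0-D3(BJ)/def2-TZVP//B3LYP-D3(BJ)/def2-SVP in the gas phase. Against the starting level, going from B3LYP-D3(BJ)/def2-SVP to PBE0-D3(BJ)/def2-TZVP//B3LYP-D3(BJ)/def2-SVP, in electronic energy in the gas phase, raises the barrier, counted from the separated molecules, by 3.4 kcal/mol. And the two sides of the step? Here the calculation arrives at a reaction energy of -86.9 kcal/mol between the separate, relaxed molecules of the two sides, in electronic energy at PBE0-D3(BJ)/def2-TZVP//B3LYP-D3(BJ)/def2-SVP in the gas phase.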